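`C/[CH:3]=[CH:6]\N[O:5][CH:9]=O`

Question: what does replacing the hydrogen on C6 by a hydroxy group do to the barrier and to the transition state of this rearrangement?

Read the structures as drawn. The hydrogen member is `C/[CH:3]=[CH:6]\N[O:5][CH:9]=O`, the hydroxy member `C/[CH:3]=[C:6](/O)N[O:5][CH:9]=O`. In both, C3 and C6 are joined by a double bond, C3 bears a methyl group, C6 is bonded to a nitrogen, that nitrogen is bonded to O5, and O5 bears the formyl carbon C9. In the products, `C[C@H:3]([CH:9]=O)[C@H:6]1N[O:5]1` and `C[C@H:3]([CH:9]=O)[C@@:6]1(O)N[O:5]1`, C9-C3 forms, C6-O5 closes a three-membered ring of C6, nitrogen and O5, C9-O5 breaks, and C6-C3 drops to a single bond. The four reacting atoms form a ring of four at the saddle point. The varied group sits directly on C6, an atom that receives a new bond.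

The forecaster reasoned that C3 attacks C9 as a nucleophile and that positive character would gather at C6. It reasoned that a hydroxy group on C6 should stabilise such a centre with its lone pair. The forecaster thought that the same group would also make C3 a stronger nucleophile toward C9. The hydroxy member was therefore expected to have the lower barrier, by a gap of several units of energy.

On conventions: barriers are counted from the reactant as the data set optimised it on its own; unless something else is named they are given in electronic energy, in the gas phase, at B3LYP-D3/TZVP. The energies are the RGD1 data set's own, at B3LYP-D3/TZVP; the set assigned each saddle point to its reaction with a trained classifier and reports no path followed from any of them at a DFT level; bond orders and charges are ours, at B3LYP-D3(BJ)/def2-SVP on the data set's geometries. On which member comes out where: the blind forecast that the hydroxy member would have the lower barrier holds: the barrier in electronic energy at B3LYP-D3/TZVP in the gas phase (above the reactant as the data set optimised it on its own) for the hydrogen member, 66.5 kcal/mol, is higher than that for the hydroxy member, 55.9 kcal/mol. The calculation gives the difference directly: the barrier in electronic energy at B3LYP-D3/TZVP in the gas phase (above the reactant as the data set optimised it on its own) of the hydroxy member lies 10.6 kcal/mol below that of the hydrogen member. On the size of the gap: the blind forecast of 4.0 kcal/mol for the gap by which the hydroxy member would lie below the other, both barriers taken in electronic energy at B3LYP-D3/TZVP in the gas phase (above the reactant as the data set optimised it on its own), came out 6.6 kcal/mol too small.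

Now the two saddle points, one bond at a time. A word on terms: by bond order is meant the Wiberg bond order in the IAO basis, at B3LYP-D3(BJ)/def2-SVP on the data set's geometries. The group stands on C6. The bond to ask about next is C6-O5. According to the calculation, C6-O5 at the transition state of the hydrogen member, 1.91 Å, is shorter than that bond at the transition state of the hydroxy member, 2.00 Å. Within each member, C9-O5 is further along than C6-O5 at the transition state of the hydrogen member, and at the transition state of the hydroxy member, C6-O5 is less advanced than C9-O5. Next comes the new carbon-carbon bond, for which the calculation finds that C9-C3 at the transition state of the hydroxy member, 1.78 Å, is shorter than that bond at the transition state of the hydrogen member, 1.86 Å. Set against C6-O5, at the transition state of the hydrogen member, C9-C3 is further along than C6-O5, and C9-C3 is further along than C6-O5 at the transition state of the hydroxy member. For the bond that breaks, the calculation finds that C9-O5 at the transition state of the hydrogen member, 1.87 Å, is longer than that bond at the transition state of the hydroxy member, 1.75 Å. In the hydrogen member, at the transition state of the hydrogen member, C9-O5 and C9-C3 are about equally far along.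

On how evenly the bonds change, the calculation finds that the synchronicity at the transition state of the hydroxy member, 0.72, is smaller than that at the transition state of the hydrogen member, 0.84. On the overall progress, the mean share of their change in bond order that the three forming and breaking bonds have made at the transition state of the hydrogen member, 50%, and that at the transition state of the hydroxy member, 46%, are about the same, and the transition state is central in both members. For the product side, the calculation finds that the reaction energy in electronic energy at B3LYP-D3/TZVP in the gas phase (between the molecules of the two sides, each as the data set optimised it on its own) for the hydrogen member, 19.9 kcal/mol, is higher than that for the hydroxy member, 10.7 kcal/mol.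

Which distance at the transition state goes with the barrier in this pair?

In this pair the lower barrier in electronic energy at B3LYP-D3/TZVP in the gas phase goes with the longer C6-O5 distance at the transition state.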